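The first thought on seeing `C[C:8](C)=[S+:3][O-:5].CC(C)(C)[C:6]#[C:9]C>>CC(C)(C)[C:6]1=[C:9](C)[C:8](C)(C)[S:3][O:5]1` is of a new ring of five atoms. The step drawn here, read from left to right, is a 1,3-dipolar cycloaddition of a sulfine (a thiocarbonyl oxide) to an alkyne. Partner A is `C[C:8](C)=[S+:3][O-:5]`, which bears S3, O5 and C8, and partner B is `C[C:9]#[C:6]C(C)(C)C`, which bears C6 and C9.

In partner A, C8 carries two methyl groups and is double-bonded to S3. S3 bears the positive charge and O5 the negative one. In partner B, C6 carries a tert-butyl group and C9 a methyl group, and a triple bond joins the two. Reading across to the product, C8 is bonded to C9 and O5 to C6, so these are the two new bonds. The ring runs from O5 to S3, on to C8, C9 and C6, and back to O5. C8-S3 drops to a single bond, and C9-C6 drops to a double bond inside the ring.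

The forecaster reasoned that the alkyne would be an unactivated partner with no strong polarisation. It also reasoned that the two alkyne carbons would have to bend, and that this would cost energy. The forecaster concluded from these points that the barrier would stand well above that of an activated partner, and it put a figure on that barrier.

For the geometry, the forecaster expected the two new bonds to form unevenly. It reasoned that the two methyl groups on C8 would hold that end back. It thought that the smaller oxygen end could come in closer to C6 despite the tert-butyl group. The forecaster expected C8-C9 to be the longer of the two at the transition state. It pictured both partners as only partly rehybridised and the ring as still open, and it judged that the transition state would be central.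

Now to the calculation. Barriers are counted from the complex of the two partners; unless something else is named they are given in free energy (low modes after Grimme, 1 atm), in the gas phase, at ωB97M-V/def2-TZVP//B3LYP-D3(BJ)/def2-SVP. The optimised saddle point comes out with a barrier of 32.4 kcal/mol in free energy (low modes after Grimme, 1 atm) above the complex of the two partners at ωB97M-V/def2-TZVP//B3LYP-D3(BJ)/def2-SVP in the gas phase. The blind forecast of 27.0 kcal/mol for the barrier in free energy (low modes after Grimme, 1 atm) above the complex of the two partners at ωB97M-V/def2-TZVP//B3LYP-D3(BJ)/def2-SVP in the gas phase lies 5.4 kcal/mol under the calculated value. Past the saddle point comes the ring product, with a -31.3 kcal/mol reaction energy in free energy (low modes after Grimme, 1 atm) between the minima at the two ends of the path at ωB97M-V/def2-TZVP//B3LYP-D3(BJ)/def2-SVP in the gas phase. Along the path the bonds change in one stage.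

Next, the geometry of the saddle point, starting with the carbon end of the dipole. The optimised structure has C8-C9 measuring 2.25 Å at the transition state. The forecast of 2.30 Å for C8-C9 is 0.05 Å longer than the calculated value and counts as a hit. The oxygen end comes next, where the same structure has O5-C6 measuring 2.20 Å. The forecast of 2.05 Å for O5-C6 is 0.15 Å shorter than the calculated value and counts as a hit. For comparison, the finished ring has C8-C9 measuring 1.54 Å at the product end of the path and O5-C6 measuring 1.38 Å.

Lengths alone leave open how much bonding is present at the saddle point, and bond orders speak to that. By bond order is meant the Wiberg bond order in the IAO basis, by charge the IAO charge, at B3LYP-D3(BJ)/def2-SVP. The two new contacts carry a bond order of 0.33 for C8-C9 at the transition state and a bond order of 0.27 for O5-C6. In the same structure, the old bonds stand at a bond order of 2.41 for C9-C6, a bond order of 1.29 for C8-S3 and a bond order of 1.13 for S3-O5. The bond order of O5-C6 at the transition state, 0.27, is smaller than that of C8-C9, 0.33. Counted as progress, C8-C9 has made 34% of its change in bond order at the transition state, and O5-C6 has made 26% of its change in bond order. By this measure the guess that the C8 end would lag does not hold, though C8-C9 is the longer contact, as forecast. The two forming bonds have made 30% of their change in bond order on average, with a synchronicity of 0.87 at the transition state. On where the saddle point lies along the path, the blind forecast that the transition state would be central does not hold: this is an early transition state.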